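On the reactant side of `COC(OC)[N+:9]([BH3-:3])=[CH2:7]>>COC(OC)[N:9]([BH2:3])[CH3:7]`, nitrogen N9 carries three groups: the boron B3 with its three hydrogens, the methylene carbon C7, and a carbon bearing two methoxy groups and one hydrogen. As drawn, from left to right, this step is a hydride shift from boron to carbon in the Lewis adduct of a borane and an imine. The step starts from the Lewis adduct of the borane and the imine, and the B-N bond stays; the saddle point and the path are computed here for that adduct alone, in the gas phase. The reactant is drawn with a positive formal charge on N9 and a negative one on B3, and a double bond joins N9 to C7. H3 is one of the three hydrogens on B3. The B3-H3 bond breaks and the H3-C7 bond forms. H3 passes between two atoms that share N9 as a neighbour, and no drawn bond joins B3 to C7. The C7-N9 bond drops to a single bond. In the product, C7 is a methyl carbon on N9, B3 bears two hydrogens, and neither atom carries a formal charge. Barriers are told in electronic energy, at B3LYP-D3(BJ)/def2-SVP; the structures are the gas-phase ones throughout, and a solvent model is laid on them in single-point calculations; each barrier stands above the reactant at its lowest located minimum. In the gas phase this step's barrier is 27.2 kcal/mol; in a conductor-like polarizable continuum model of acetonitrile it is 29.2 kcal/mol, a shift of +2.0 kcal/mol with the change of medium. Across the 108 steps counted in this class, eight of ten shifts lie from +1.9 kcal/mol to +3.3 kcal/mol, around a median of +2.7 kcal/mol; this step is one of the counted; it lies within that span. When a further step of the class is taken up, the barrier in the conductor-like model of acetonitrile is estimated as the one in the gas phase plus 2.7 kcal/mol, plus or minus 0.8 kcal/mol, the farthest that the span runs from its median; the margin speaks of the shift alone and leaves open whether the continuum model is right. Carried out on this step, the rule gives 27.2 kcal/mol plus 2.7 kcal/mol, that is 29.9 kcal/mol, and the calculation in the conductor-like model of acetonitrile has 29.2 kcal/mol, a distance of 0.7 kcal/mol, inside the margin; had nothing been added, 2.0 kcal/mol would lie between the two.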